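`CCC[C:2]#[N+:1][CH2-:8].C[C:3](C)=[N:6]C(F)(F)F`

One change between the two structures: the group on N6. In one reaction that group is trifluoromethyl, in the other cyanomethyl, and everything else stays as it is. Trifluoromethyl reaction as drawn: `CCC[C:2]#[N+:1][CH2-:8].C[C:3](C)=[N:6]C(F)(F)F>>CCC[C:2]1=[N:1][CH2:8][N:6](C(F)(F)F)[C:3]1(C)C`. Cyanomethyl reaction as drawn: `CCC[C:2]#[N+:1][CH2-:8].C[C:3](C)=[N:6]CC#N>>CCC[C:2]1=[N:1][CH2:8][N:6](CC#N)[C:3]1(C)C`.

Both reactions use `[CH2-:8][N+:1]#[C:2]CCC`, with a positive charge on N1, a negative charge on the methylene end C8, and a propyl chain on C2. The two imines are `C[C:3](C)=[N:6]C(F)(F)F` and `C[C:3](C)=[N:6]CC#N`. In each, C3 carries two methyl groups and is double-bonded to N6. Two bonds form: C2-C3 and C8-N6. C3-N6 drops to a single bond, and N1-C2 drops from a triple to a double bond. Each product holds a five-membered ring.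

Where does the change sit? The varied group is attached directly to N6, an atom that gains a bond, and N6 is bonded to C3, the atom that takes the other new bond.

What does this one swap do to the barrier? And at the transition state, how far has each new bond come? Convention for these notes: energies are given in electronic energy at ωB97M-V/def2-TZVP//B3LYP-D3(BJ)/def2-SVP in the gas phase and a barrier is counted from the separated molecules, unless something else is named. Across the pair, from the trifluoromethyl member to the cyanomethyl member the barrier in electronic energy above the separated molecules at ωB97M-V/def2-TZVP//B3LYP-D3(BJ)/def2-SVP in the gas phase goes up by 4.2 kcal/mol, from -0.9 kcal/mol to 3.3 kcal/mol.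

Now the transition states, bond by bond. For how far a bond has come, by bond order is meant the Wiberg bond order in the IAO basis, at B3LYP-D3(BJ)/def2-SVP. Start at the varied atom, where the new bond is C8-N6. On distance, C8-N6 at the transition state of the cyanomethyl member, 2.52 Å, is shorter than that bond at the transition state of the trifluoromethyl member, 2.69 Å. On progress, the share of its change in bond order that C8-N6 has made at the transition state of the trifluoromethyl member, 13%, is smaller than that at the transition state of the cyanomethyl member, 21%.

Then the bond one atom away from N6, C2-C3: the two members are about the same in the C2-C3 distance and the share of its change in bond order that C2-C3 has made, all at the transition state. Now the two new bonds within one structure: C2-C3 is further along than C8-N6 at the transition state of the trifluoromethyl member.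

Where on the path do these saddle points stand? In the calculation, the transition state is early in both members.

Now the end of the step, with the ring closed: the reaction energy in electronic energy between the separate, relaxed molecules of the two sides at ωB97M-V/def2-TZVP//B3LYP-D3(BJ)/def2-SVP in the gas phase for the cyanomethyl member, -67.0 kcal/mol, is higher than that for the trifluoromethyl member, -69.4 kcal/mol.

And how does the barrier go with the C8-N6 distance at the transition state?

In this pair the lower barrier in electronic energy above the separated molecules at ωB97M-V/def2-TZVP//B3LYP-D3(BJ)/def2-SVP in the gas phase goes with the longer C8-N6 distance at the transition state.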